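How far along its path does the saddle point of the step `CC[C@@:8]1(C2CCC2)[CH2:9][C:1](=O)[O:6]1>>CC[C:8](C1CCC1)=[O:6].O=[C:1]=[CH2:9]` lie, and where does that place it among the steps of its class?

C9-C8 breaks, O6-C1 breaks, C9-C1 rises to a double bond and C8-O6 rises to a double bond. The reactant `CC[C@@]1(C2CCC2)CC(=O)O1` gives the ketone `CCC(=O)C1CCC1` and ketene `C=C=O`. As drawn, from left to right, this step is a [2+2] cycloreversion of a beta-lactone to a ketene and a carbonyl compound.

The four-membered ring of the reactant runs from C8 to C9, on to C1, on to O6 and back to C8. O6 is the ring oxygen, joined to C8 on one side and to C1 on the other. C1 is the carbonyl carbon of the lactone, and its exocyclic oxygen stays on it in the ketene. C9 is a methylene group between C8 and C1, and it bears two hydrogens and no other substituent.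

All the substitution of the ring stands on C8. This carbon carries four groups other than hydrogen: O6, C9, an ethyl group and a cyclobutyl group bound through one of its ring carbons. C8 is the one stereocentre of the reactant. The cyclobutyl group is another four-membered ring, made of carbon alone. None of its bonds is among those that change, and the same goes for the ethyl group.

On the product side the atoms part into two molecules. C8 and O6 become the carbonyl unit of ethyl cyclobutyl ketone, in which C8 still bears the ethyl and cyclobutyl groups and is no longer a stereocentre. C9 and C1 become ketene, with the methylene end C9 joined to C1, which holds its own oxygen.

The two bonds that break, C9-C8 and O6-C1, share no atom, so they are opposite sides of the ring. The remaining two sides, C9-C1 and C8-O6, stay in place and end as double bonds, one in each product. No hydrogen moves, and the reactant and both products carry no formal charge.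

At B3LYP-D3(BJ)/def2-SVP in the gas phase: electronic energies, counted from the minimum at the reactant end of the path; a bond's progress is the share made of its change in Wiberg bond order between the path's two ends. 50.4 kcal/mol up to the saddle point, +21.8 kcal/mol from end to end of the path. The saddle point in numbers: C9-C8 2.36 Å (bond order 0.30) and O6-C1 1.68 Å (bond order 0.54). The 143 steps of its class, computed alike, have a median of 62% for how far the two breaking bonds have come at the saddle point, and eight of ten lie between 55% and 68%; here it is 60% on the mean: this step lies inside that span. Cut in two at their median reaction energy, +25.4 kcal/mol, these steps part so: the less uphill half has its saddle points at a median of 57%, the other half at 65%: in this class the bonds have come less far at the saddle points of the less uphill steps; this step is of the less uphill half. Three classes computed alike, in the order of their median reaction energies, each with that median and with the median of how far the bonds have come at its saddle points: 233 steps of the kind a 1,3-dipolar cycloaddition of a diazo compound to an alkyne: -44.0 kcal/mol, 27%; 174 steps of the kind a 6 pi electrocyclic ring closure: -22.7 kcal/mol, 40%; this step's own class, 143 steps: +25.4 kcal/mol, 62%. Eight of ten or more of the steps of this step's class keep within 7 points of its median; allow for as much on a next step of the class; less far the less uphill that next step is.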